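Student: What exactly changes between the two sides of this step?

Tutor: Start with the groups at the reacting atoms. On the left stands `CC(=O)[C:7]([C:4](C)=[O:2])=[C:9]=[O:6]`. Here C7 carries two acetyl groups and a double bond to C9, and C9, the central carbon of the ketene unit, has a double bond to O6. O2 is the carbonyl oxygen of one acetyl group, on C4, and C4 also bears a methyl group. Its partner is `CO[C:10]#[CH:8]`, where C8 and C10 share a triple bond, C10 bears a methoxy group and C8 bears a hydrogen. On the right stands `CO[c:10]1[c:9](=[O:6])[c:7](C(C)=O)[c:4](C)[o:2][cH:8]1`. The step drawn here, read from left to right, is a [4+2] cycloaddition of an alpha-oxoketene with an alkyne to a 4H-pyran-4-one.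

Two bonds form. O2-C8 joins the acetyl oxygen to the hydrogen-bearing end of the alkyne, and C9-C10 joins the central carbon of the ketene unit to the methoxy-bearing end. No pair of atoms bonded on the left is parted on the right. O2-C4 drops to a single bond, C4-C7 rises to a double bond, C7-C9 drops to a single bond, and C8-C10 drops to a double bond. The product has a six-membered ring. In it, O2 is the ring oxygen linking C4 and C8, and C9 carries O6 as its carbonyl oxygen.

Each reaction energy is taken between the separate, relaxed molecules of the two sides; electronic energies in the gas phase are used throughout; both levels are run on one set of geometries, from B3LYP-D3(BJ)/def2-SVP. The reaction energy of this step is -58.8 kcal/mol at B3LYP/def2-SVP, -65.2 kcal/mol at B3LYP-D3(BJ)/def2-SVP; that is a shift of -6.4 kcal/mol. Among the 277 steps counted for this class, the same change of level shifts the reaction energy by -6.0 kcal/mol in the median, by -7.2 kcal/mol to -4.8 kcal/mol in eight of ten; this step is among those counted and lies inside that span. Given a further step of the class, the reaction energy at B3LYP-D3(BJ)/def2-SVP is estimated as the one at B3LYP/def2-SVP less 6.0 kcal/mol; 1.2 kcal/mol is the margin, as far as that span reaches from the median; that margin is on the change of level alone. For this step the rule yields -58.8 kcal/mol less 6.0 kcal/mol, that is -64.8 kcal/mol, where B3LYP-D3(BJ)/def2-SVP gives -65.2 kcal/mol, 0.4 kcal/mol away, inside the margin. On the same geometries the more reliable ωB97M-V/def2-TZVP gives this step a reaction energy of -58.0 kcal/mol.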